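Notes to self: what sits where in `CO[Si](OC)(OC)[C@@H:3]([O:8][CH:7]=[CH2:1])[CH:4]=[CH2:9]>>CO[Si](OC)(OC)/[CH:3]=[CH:4]/[CH2:9][CH2:1][CH:7]=[O:8]`. C3 carries one hydrogen, the trimethoxysilyl group, the ether oxygen O8 and a vinyl group through C4, whose methylene end is C9. O8 leads on to C7, a carbon of a second vinyl group, and the methylene end of that group is C1. So the chain C1, C7, O8, C3, C4, C9 runs through six atoms with a double bond at each end.

Comparing the two sides: C1-C9 forms and O8-C3 breaks. C7-O8 rises to a double bond, and C3-C4 rises to a double bond as well. C1-C7 drops to a single bond, and C4-C9 does the same. The silicon stays on C3, and C7 is the aldehyde carbon of the product.

The step drawn here, read from left to right, is a Claisen-type [3,3]-sigmatropic rearrangement of an allyl vinyl or allyl aryl ether, sulfide or amine.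

The forecaster thought silicon on C3 should stabilise positive or radical character at the carbon losing its oxygen. The barrier should then sit somewhat below that of the unsubstituted parent ether. The forecaster expected O8-C3 to change earlier than C1-C9 because the breaking bond would be polar and silicon would stabilise the fragment on the C3 side. The forecaster judged that the transition state would be central. The forecaster assumed a concerted shift that would run in a single stage, with one transition state joining reactant and product.

Now the path itself. Unless something else is named, an energy here is an electronic energy at B3LYP-D3(BJ)/def2-SVP in the gas phase, and a barrier is counted from the minimum at the reactant end of the path. The bond orders are of Wiberg's kind, in the IAO basis. At the transition state the six reacting atoms stand in a chair.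

Where does the transition state lie? The transition state lies at 42% of the stretch of the path in which the bonds change. The blind forecast that the transition state would be central does not hold: judged by how far the bond changes have come, the transition state is early. Look at C1-C9 and O8-C3: at 42% of the stretch of the path in which the bonds change the electronic energy at B3LYP-D3(BJ)/def2-SVP in the gas phase is 21.4 kcal/mol above the minimum at the reactant end of the path, with C1-C9 at 2.50 Å (bond order 0.24), O8-C3 at 1.97 Å (0.42).

For the height of the climb, the calculation has a 28.3 kcal/mol barrier in electronic energy above the minimum at the reactant end of the path at ωB97M-V/def2-TZVP//B3LYP-D3(BJ)/def2-SVP in the gas phase. Beside it stands a 21.4 kcal/mol barrier in electronic energy above the minimum at the reactant end of the path at B3LYP-D3(BJ)/def2-SVP in the gas phase. The blind forecast of 24.0 kcal/mol for the barrier in electronic energy above the minimum at the reactant end of the path at B3LYP-D3(BJ)/def2-SVP in the gas phase lies 2.6 kcal/mol over the calculated value.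

Do the two bonds change together or one after the other? O8-C3 reaches half of its change at 39% of the stretch of the path in which the bonds change, and C1-C9 reaches half of its change at 61% of that stretch. The blind forecast that O8-C3 would change before C1-C9 along the path holds: along the path O8-C3 changes before C1-C9. As for the form of the path, the forecast that the path would run in one stage holds: the path runs in one stage.

Then, C1-C9 and O8-C3 once more: at 97% of the stretch of the path in which the bonds change the electronic energy at B3LYP-D3(BJ)/def2-SVP in the gas phase is 6.5 kcal/mol below the minimum at the reactant end of the path, with C1-C9 at 1.69 Å (bond order 0.89), O8-C3 at 2.42 Å (0.04). The point at 97% of that stretch is not the path's end: its energy stands 15.6 kcal/mol above the minimum at the product end of the path. The whole step has a reaction energy in electronic energy between the minima at the two ends of the path at B3LYP-D3(BJ)/def2-SVP in the gas phase that comes to -22.1 kcal/mol.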